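`C[S:1]C.CC(C)[C:3](=[O:5])[O:4][OH:2]`

S1-O2 and H2-O5 have to be made, and O2-H2 and O2-O4 have to be broken, in `C[S:1]C.CC(C)[C:3](=[O:5])[O:4][OH:2]>>C[S:1](C)=[O:2].CC(C)[C:3]([OH:5])=[O:4]`. As drawn, from left to right, this step is an oxidation of a sulfide or thiophene at sulfur by a peracid.

What are the two molecules? On the left stands dimethyl sulfide, `C[S:1]C`. S1 carries two methyl groups and has no bond to oxygen. Its partner is the peracid `CC(C)[C:3](=[O:5])[O:4][OH:2]`, which holds three oxygen atoms. C3 bears an isopropyl group, a double bond to O5 and a single bond to O4. O4 is joined to O2, and O2 ends the chain with H2. Neither molecule carries a formal charge.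

Which oxygen reaches the sulfur? It is O2, the outer atom of the peroxide link and the one that bears H2. S1-O2 forms and O2-O4 breaks, and the oxygen-oxygen link of the peracid is lost.

Where does the hydrogen end up? O2-H2 breaks and H2-O5 forms. H2 therefore passes to the carbonyl oxygen of the molecule it started on, and no hydrogen remains on O2.

What becomes of the carbon between O4 and O5? O4-C3 rises to a double bond and C3-O5 drops to a single bond. The carbonyl oxygen of the peracid is O5, and the carbonyl oxygen of the product acid is O4.

What comes out? Two molecules, `C[S:1](C)=[O:2]` and `CC(C)[C:3](=[O:4])[OH:5]`. The first is dimethyl sulfoxide, where S1 now bears O2 beside its two methyl groups. The second is isobutyric acid, with its hydroxyl group newly made at O5.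

Gas phase, electronic energies, barriers from the separated molecules; the geometries come from B3LYP-D3(BJ)/def2-SVP.

Between B3LYP/def2-SVP and B3LYP-D3(BJ)/def2-SVP this step's barrier moves by -3.3 kcal/mol: from 7.8 kcal/mol to 4.5 kcal/mol. Of its class 68 steps are computed alike: for them that move has a median of -3.8 kcal/mol, and eight of ten lie between -5.6 kcal/mol and -3.2 kcal/mol: this step lies inside that span. The barrier at B3LYP/def2-SVP with the class's median added came within 1.8 kcal/mol of the barrier at B3LYP-D3(BJ)/def2-SVP in eight of ten or more of these steps: allow for as much on a next step of the class. On this step itself 7.8 kcal/mol with the median added gives 4.0 kcal/mol, 0.5 kcal/mol from the 4.5 kcal/mol at B3LYP-D3(BJ)/def2-SVP: within that allowance; without the median added the miss is 3.3 kcal/mol; this step is itself among the 68 steps counted.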